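Question: given only the structures of `C=[C:4](N)[CH:9](O)[C:1](C)=[C:8]=N>>[H]/N=[C:8]([C:4](=C)N)/[C:1](C)=[CH:9]\O`, what would one forecast for the barrier, for the two changing distances and for the position of the transition state, and what does the calculation give?

The forecaster could see the reactant `C=[C:4](N)[CH:9](O)[C:1](C)=[C:8]=N`, the product `[H]/N=[C:8]([C:4](=C)N)/[C:1](C)=[CH:9]\O`, the list of bonds that change, and the name of the method and the medium. It could see no energy, no geometry and no bond order of the saddle point. The drawn structures say this much. In the reactant C4 is bonded to C9, which bears the hydroxyl group; C9 is bonded to C1, which bears a methyl group; and C1 is doubly bonded to C8. C4-C9 breaks and C8-C4 forms. C8-C1 drops to a single bond and C1-C9 rises to a double bond. The four labelled atoms make up the ring of four atoms at the transition state, and the product side is one molecule.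

The forecaster reasoned that a carbon group shifting over three atoms is disfavoured by orbital symmetry, so that the barrier would stand high. It expected the migrating carbon to be bound only weakly to both ends of the frame, and both partial bonds should therefore be long. The forecaster thought that the amino group and the methylene end on C4 could carry charge or spin on the detaching carbon. It reasoned that the hydroxyl group and the imine nitrogen could take up the complement, so the barrier should be eased. The forecaster judged C8 to be an electrophilic carbon at which a bond would form easily. It expected energy to be released, which should pull the transition state toward the reactant side. The forecaster argued that the old bond would have to be largely given up before the new one could help, and it concluded that the transition state would be central.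

Now the calculation, geometry before energy. The saddle point shows C4-C9 at 1.86 Å and C8-C4 at 1.80 Å at the transition state. For what follows, charges are IAO charges and bond orders are Wiberg bond orders in the IAO basis, at B3LYP-D3(BJ)/def2-SVP on the data set's geometries. The two bonds to C4 have a bond order of 0.55 for C4-C9 at the transition state and a bond order of 0.57 for C8-C4. The frame under them has a bond order of 1.41 for C8-C1 and a bond order of 1.17 for C1-C9. On how far each has changed: C4-C9 has made 44% of its change in bond order, and C8-C4 has made 58% of its change in bond order. On their mean: the two forming and breaking bonds have made 51% of their change in bond order on average. The calculation also gives a charge of 0.06 e on C4, a charge of 0.17 e on C8 and a charge of 0.13 e on C9.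

For the energies, the level is B3LYP-D3/TZVP in the gas phase and the energies are given in electronic energy, unless something else is named; a barrier is counted from the reactant as the data set optimised it on its own. The energies are the RGD1 data set's own, at B3LYP-D3/TZVP; the set assigned the saddle point to this reaction with a trained classifier and reports no path followed from it at a DFT level; bond orders and charges are ours, at B3LYP-D3(BJ)/def2-SVP on the data set's geometries. The data set lists this step in the opposite direction: the side told here as the reactant is the one that it lists as the product, and the barrier told here is counted from the data set's own energies of the saddle point and of that side. The calculation gives a barrier in electronic energy at B3LYP-D3/TZVP in the gas phase (above the reactant as the data set optimised it on its own) that comes to 60.4 kcal/mol. Between the two sides it gives a reaction energy in electronic energy at B3LYP-D3/TZVP in the gas phase (between the molecules of the two sides, each as the data set optimised it on its own) that comes to -10.0 kcal/mol. For the back reaction it gives a reverse barrier of 70.4 kcal/mol in electronic energy at B3LYP-D3/TZVP in the gas phase (above the product as the data set optimised it on its own).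

The verdicts come item by item. On the breaking bond: the blind forecast of 2.10 Å for C4-C9 at the transition state came out 0.24 Å too long. On the forming bond: the forecast of 2.20 Å for C8-C4 came out 0.40 Å too long. On the position of the saddle point: the blind forecast that the transition state would be central holds: the transition state is central. On the height: the blind forecast of 38.0 kcal/mol for the barrier in electronic energy at B3LYP-D3/TZVP in the gas phase (above the reactant as the data set optimised it on its own) came out 22.4 kcal/mol too low.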